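When `C[C@H:1]1[CH:9]=[C:7](C(=O)C(F)(F)F)[CH2:3][C:8](=O)[O:2]1` sheds carbon dioxide, how high is the barrier to each of the two alkene geometries open to it?

Start with the drawing. The ring has six atoms, one of them oxygen. C1 carries a methyl group and a hydrogen and is bonded to the ring oxygen O2. O2 is bonded to C8, the carbonyl carbon of the ring ester. C8 is bonded to the methylene carbon C3, C3 to C7, C7 is double-bonded to C9, and C9 is bonded back to C1. C7 also bears a ketone carbonyl with a trifluoromethyl group on it.

One way out is the E-alkene path, `C[C@H:1]1[CH:9]=[C:7](C(=O)C(F)(F)F)[CH2:3][C:8](=O)[O:2]1>>C/[CH:1]=[CH:9]/[C:7](C(=O)C(F)(F)F)=[CH2:3].O=[C:8]=[O:2]`. The other is the Z-alkene path, `C[C@H:1]1[CH:9]=[C:7](C(=O)C(F)(F)F)[CH2:3][C:8](=O)[O:2]1>>C/[CH:1]=[CH:9]\[C:7](C(=O)C(F)(F)F)=[CH2:3].O=[C:8]=[O:2]`. Both break the same two ring bonds, C3-C8 and C1-O2. C8 and O2 leave as carbon dioxide, along with the carbonyl oxygen on C8. C3-C7 rises to a double bond, C9-C1 rises to a double bond, and C7-C9 drops to a single bond. O2-C8 rises to a double bond as well. What stays behind is a diene, with C3 as its methylene end and the methyl group on C1. The bond changes are identical on both paths; only the name differs, E or Z, for the new C9-C1 double bond.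

Note to self on terms: by bond order is meant the Wiberg bond order in the IAO basis, at B3LYP-D3(BJ)/def2-SVP. With that in hand, three things are open. Which of the two breaking bonds has come further at each transition state? Where along each path does the transition state stand? And what barrier does each path have?

Take the E-alkene path: at the E-alkene transition state, C3-C8 is less advanced than C1-O2. Now the Z-alkene path: at the Z-alkene transition state, C1-O2 is further along than C3-C8. As for position, the transition state is central in both paths.

Next come the heights. Energies are given in electronic energy at ωB97M-V/def2-TZVP//B3LYP-D3(BJ)/def2-SVP in the gas phase, unless something else is named, and a barrier is counted from the reactant at its lowest located minimum. From the E-alkene path to the Z-alkene path the barrier in electronic energy above the reactant at its lowest located minimum at ωB97M-V/def2-TZVP//B3LYP-D3(BJ)/def2-SVP in the gas phase goes up by 7.8 kcal/mol, from 47.1 kcal/mol to 54.9 kcal/mol. With that gap in place, the E-alkene path is favoured over the Z-alkene path, of the paths computed.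

What about the breaking bonds themselves at the two saddle points? The two paths are about the same in the C3-C8 distance, the C1-O2 distance, the share of its change in bond order that C3-C8 has made and the share of its change in bond order that C1-O2 has made, all at the transition state.

Now the product side of each path, the separated diene and carbon dioxide. The reaction energy in electronic energy between the separate, relaxed molecules of the two sides at ωB97M-V/def2-TZVP//B3LYP-D3(BJ)/def2-SVP in the gas phase on the E-alkene path, 6.3 kcal/mol, is lower than that on the Z-alkene path, 7.5 kcal/mol.

A final look at the two barriers, from the geometry calculation: the barrier in electronic energy above the reactant at its lowest located minimum at B3LYP-D3(BJ)/def2-SVP in the gas phase on the E-alkene path, 40.4 kcal/mol, is lower than that on the Z-alkene path, 47.4 kcal/mol.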